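On seeing the two structures, the forecaster thought of a four-membered ring closing from two double bonds. Partner A is `C[C:2](C)=[CH:7]N`, which bears C2 and C7, and partner B is `N[CH:9]=[O:4]`, which bears O4 and C9. As drawn, C7 carries an amino group and C2 carries two methyl groups; C9 carries an amino group of its own and is doubly bonded to O4. In the product `CC1(C)C(N)OC1N` the four labelled atoms make up a ring of four, with one oxygen in it.

Which ends would meet most readily? The forecaster reasoned that the amino group on C7 would push electron density toward C2. It reasoned that C2 should be the nucleophilic end and C9 the electrophilic one. The forecaster thought the amino group on C9 would feed into the carbonyl group, so that C9 should be a poor electrophile. O4 was expected to bond eventually to a C7 that would by then look like an iminium carbon.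

What would that mean for the geometry? The forecaster expected the carbon-carbon contact to be a partly formed bond at the saddle point. The carbon-oxygen contact was expected to be considerably longer and only beginning to engage.

How high would the barrier be? The forecaster argued that a four-centre closure of two double bonds should be intrinsically unfavourable. It reasoned that the deactivated carbonyl group and a ring product with small gain in bond energy should push the barrier above those of typical cycloadditions that give wider rings.

Where on the path would the saddle point sit? The forecaster judged that one advanced bond, one lagging bond and a reaction energy expected close to zero should place it midway.

Now the calculation, beginning with the geometry. The reacting atoms form a ring of four atoms at the saddle point, and the optimised structure has C2-C9 at 1.73 Å at the transition state. On this carbon-carbon distance, the forecast of 2.05 Å for C2-C9 is 0.32 Å longer than the calculated value. For reference, the same contact ends as C2-C9 at 1.55 Å at the product end of the path.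

The other new contact comes next. The saddle point shows C7-O4 at 2.30 Å at the transition state. The forecast of 2.30 Å for C7-O4 is exactly the calculated value and counts as a hit. In the finished ring the calculation has C7-O4 at 1.45 Å at the product end of the path.

How is the electron density shared out between the two molecules? A word on terms: by bond order is meant the Wiberg bond order in the IAO basis, by charge the IAO charge, at B3LYP-D3(BJ)/def2-SVP. In the computed structure partner A has given up 0.46 e of charge at the transition state. The oxygen carries -0.46 e on O4 at the reactant end of the path and -0.69 e on O4 at the transition state. Its future neighbour carries -0.05 e on C7 at the reactant end of the path and 0.14 e on C7 at the transition state.

What does the climb cost? Here a convention is needed: energies are given in electronic energy at ωB97M-V/def2-TZVP//B3LYP-D3(BJ)/def2-SVP in the gas phase, unless something else is named, and a barrier is counted from the complex of the two partners. Reshaping the molecules has its price, and the electronic distortion energy of partner A at B3LYP-D3(BJ)/def2-SVP in the gas phase, 17.3 kcal/mol, is smaller than that of partner B, 34.1 kcal/mol. Against this stands an electronic interaction energy of -11.3 kcal/mol between the two distorted partners at the transition state at B3LYP-D3(BJ)/def2-SVP in the gas phase. The climb itself comes out as a 45.5 kcal/mol barrier in electronic energy above the complex of the two partners at ωB97M-V/def2-TZVP//B3LYP-D3(BJ)/def2-SVP in the gas phase. Set against that number, the blind forecast of 36.0 kcal/mol for the barrier in electronic energy above the complex of the two partners at ωB97M-V/def2-TZVP//B3LYP-D3(BJ)/def2-SVP in the gas phase lies 9.5 kcal/mol under the calculated value. Across the whole step the calculation finds a reaction energy in electronic energy between the minima at the two ends of the path at ωB97M-V/def2-TZVP//B3LYP-D3(BJ)/def2-SVP in the gas phase that comes to 5.3 kcal/mol.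

How far have the bonds come at the top? For the carbon-carbon bond, C2-C9 has made 71% of its change in bond order at the transition state, and for the carbon-oxygen bond, C7-O4 has made 23% of its change in bond order. On average the two forming bonds stand at 47% of their change in bond order. As to the place of the saddle point on the path, the blind forecast that the transition state would be central holds: this is a central transition state.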